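The bond to be made in `CC(C)Oc1cc[n:1][c:8]([N:4]=[N+:2]=[N-:7])c1>>CC(C)Oc1cc[n:1]2[c:8](c1)[n:4][n:2][n:7]2` is N1-N7, and no bond has to be broken outright. Bonds already in place, among them C8-N4, N4-N2 and N2-N7, change in bond order as they become part of a new aromatic ring, and stay on the drawing. Nothing comes in and nothing leaves: the reactant and the product hold the same atoms, so this is a rearrangement inside one molecule, and no reagent has to be weighed out.

Start with the reactant. It is a pyridine ring with two substituents. N1 is the ring nitrogen. C8 is the ring carbon next to it, and C8 carries the azide group, an unbranched chain of three nitrogens: N4 is bonded to C8, N2 is the middle atom with the formal plus charge, and N7 is the end atom with the formal minus charge. The isopropoxy group stands on the ring carbon opposite N1, and none of its bonds changes, so in this step it is a passenger.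

Now count along the atoms. From N7 the path runs through N2, N4 and C8 to N1, so a bond between the two ends of that path closes a ring of five atoms. That ring holds four nitrogens and one carbon, a tetrazole, and it shares N1 and C8 with the six-membered pyridine ring, which stays. N1 has two neighbours in the reactant and takes N7 as its third in the product. N7 has one neighbour in the reactant, N2, and takes N1 as its second in the product. C8, N4 and N2 keep the neighbours they had. The formal charges of the azide group are absent from the drawn product. So the whole event is one ring closure: the end of the azide chain bonds to the ring nitrogen next door, and the open chain becomes a fused pair of rings. What a chemist wants from the calculation is the height of that one barrier.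

Each number in a solvent rests on single points at the gas-phase geometries, in electronic energy at B3LYP-D3(BJ)/def2-SVP, and is set against the gas phase; the barrier is counted from the minimum at the reactant end of the path; up to 0.5 kcal/mol counts as about the same. The calculation gives this ring closure a barrier of 20.0 kcal/mol in the gas phase. For acetonitrile, the conductor-like model lowers the barrier by 1.2 kcal/mol; SMD lowers it by 1.9 kcal/mol. For toluene, the conductor-like model lowers the barrier by 0.6 kcal/mol; SMD lowers it by 1.3 kcal/mol. In the conductor-like model the barrier comes out 0.6 kcal/mol lower in acetonitrile than in toluene. Charges are IAO charges. The labelled atoms are the ring nitrogen N1, the ring carbon C8 and the three azide nitrogens N4, N2 and N7; at them N1-N7 forms, and C8-N4, N4-N2 and N2-N7 change in bond order as they become aromatic. At the transition state the labelled atoms bear 0.38 e less charge, signs aside, than at the reactant end of the path. Take 100 steps computed alike whose labelled atoms bear over 0.10 e less charge, signs aside, at the transition state: acetonitrile in the conductor-like model lowers the barrier in 31 of them, leaves it about the same in 36 and raises it in 33; this step is among the 31 with the lower barrier; in SMD acetonitrile lowers this step's barrier.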